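Bonds to make, read off `CC(=O)[C:4]#[N+:1][O-:8].CC(C)(Br)[CH:7]=[O:5]>>CC(=O)[C:4]1=[N:1][O:8][C@H:7](C(C)(C)Br)[O:5]1`: C4-O5 and O8-C7. The step drawn here, read from left to right, is a 1,3-dipolar cycloaddition of a nitrile oxide to a carbonyl group.

Left side, two molecules. `CC(=O)[C:4]#[N+:1][O-:8]` is the nitrile oxide: C4 is triple-bonded to N1, N1 is bonded to O8, and the formal charges are plus on N1 and minus on O8. `CC(C)(Br)[CH:7]=[O:5]` is an aldehyde, with C7 double-bonded to O5. Right side, one neutral molecule: `CC(=O)C1=NO[C@H](C(C)(C)Br)O1`.

Watch the orientation. C4-O5 joins the nitrile oxide's carbon to the aldehyde's oxygen, and O8-C7 joins the nitrile oxide's oxygen to the aldehyde's carbon. Between the same atoms, C4-N1 is triple on the left and double on the right, and O5-C7 drops to a single bond. No pair of bonded atoms comes apart anywhere in the drawing. The formal charges on N1 and O8 are gone on the product side, and the new ring has five atoms: C4, N1, O8, C7 and O5.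

Substituents at the reacting atoms: C4 carries an acetyl group. C7 carries a hydrogen and a tertiary carbon bearing bromine and two methyl groups, and that carbon stays outside the ring. In the product C7 is a stereocentre, drawn as one configuration.

The two reaction energies told here are taken between the separate, relaxed molecules of the two sides, as the product side's energy less the reactant side's; the class is one in which two molecules become one; the level is B3LYP-D3(BJ)/def2-SVP in the gas phase, for geometries and harmonic frequencies too. This step's reaction energy is -33.1 kcal/mol in electronic energy and -29.3 kcal/mol with zero-point energy: a correction of +3.8 kcal/mol. Every vibration keeps some energy even at absolute zero, its zero-point energy; two molecules end as one, so free motion has turned into further vibrations, and the product side holds more zero-point energy. Across all classes, over 22,029 computed steps in which two molecules become one (none larger than 28 non-hydrogen atoms), the median of the corrections is +4.5 kcal/mol and four in five fall between +3.4 kcal/mol and +5.6 kcal/mol; without a class to go by, the estimate is the electronic reaction energy plus 4.5 kcal/mol, give or take 1.1 kcal/mol. That margin comes from the classes counted, most of them cycloadditions, and holds less often outside them. The 73 steps counted for this class have their median correction at +3.8 kcal/mol, and four in five of the corrections lie between +3.1 kcal/mol and +4.8 kcal/mol; this step lies inside that range. For a further step of the class: add 3.8 kcal/mol to its electronic reaction energy to obtain the one with zero-point energy; margin 1.0 kcal/mol, that range's farthest reach from its median; neither margin says how accurate a reaction energy is at this level: each measures the spread of the correction. Worked on this step, the rule by the count of molecules gives -28.6 kcal/mol; computed: -29.3 kcal/mol; 0.7 kcal/mol apart, inside the count's margin of 1.1 kcal/mol. The class's rule on this step: -33.1 kcal/mol plus 3.8 kcal/mol gives -29.3 kcal/mol, which is the computed value to the tenth; of the two the class's rule lands nearer. On the same geometries the more reliable ωB97M-V/def2-TZVP gives this step an electronic reaction energy of -41.8 kcal/mol.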